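Start with the bonds to be made and broken, and read them off the reaction as drawn: `N#C[C:8]#[N+:4][O-:5].N#C[C:6]1=[CH:7]CCC1=O>>N#C[C:8]1=[N:4][O:5][C@:6]2(C#N)C(=O)CC[C@H:7]12`. Which bonds have to form? C8-C7 forms and O5-C6 forms, two new bonds in the same step. And which have to break? None breaks outright, as you can see by walking along the drawing. C8-N4 drops to a double bond, and C7-C6 drops to a single bond. N4-O5 is drawn as a single bond on both sides of the arrow.

Now take the partners one at a time. On the left you have `N#C[C:8]#[N+:4][O-:5]`, a nitrile oxide: a chain of C8, N4 and O5 with a cyano group on C8. N4 carries a formal positive charge and O5 a formal negative charge. Beside it stands `N#C[C:6]1=[CH:7]CCC1=O`, a ring of five carbons with a ketone in it. C6 bears a cyano group and is bonded to the ketone carbon, while C7 bears one hydrogen and is bonded to a methylene carbon.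

Which end goes where? Look at `N#C[C:8]1=[N:4][O:5][C@:6]2(C#N)C(=O)CC[C@H:7]12` and you find O5 on C6 and C8 on C7. C6 now carries O5, its cyano group, the ketone carbon and C7. C7 carries C8, C6, a methylene carbon and its hydrogen. What ring comes out? Walk from C8 to N4, O5, C6 and C7, then back to C8, and you have counted a new five-membered ring. It shares C7-C6 with the carbon ring, and the ketone stays as it was. The formal charges of the left-hand partner are gone from the drawing. At the saddle point the reacting atoms form a ring of five atoms.

How high is the pass to that arrangement? Energies are electronic, at B3LYP-D3(BJ)/def2-SVP; the barrier is counted from the complex of the two partners; each number in a solvent rests on single points at the gas-phase geometries and is set against the gas phase; 0.5 kcal/mol or less counts as about the same. The calculation gives a barrier of 19.1 kcal/mol in the gas phase. For acetonitrile, the conductor-like model lowers the barrier by 2.5 kcal/mol; SMD lowers it by 2.3 kcal/mol. For toluene, the conductor-like model lowers the barrier by 1.3 kcal/mol; SMD leaves it unchanged to the tenth of a kcal/mol: the second counts as about the same as in the gas phase. Acetonitrile leaves the barrier 1.2 kcal/mol below where toluene leaves it, both in the conductor-like model. Charges are IAO charges. The labelled atoms are C8, N4 and O5 of the nitrile oxide and C6 and C7 of the ring, and the bonds that change at them are C8-C7, O5-C6, C8-N4, C7-C6 and N4-O5. At the transition state the labelled atoms bear 0.14 e less charge, signs aside, than at the reactant end of the path. In every 100 steps computed alike whose labelled atoms bear over 0.10 e less charge, signs aside, at the transition state, acetonitrile in the conductor-like model lowers the barrier in 31, raises it in 33 and leaves it about the same in 36: this step belongs to the 31 with the lower barrier; in SMD acetonitrile lowers this step's barrier.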